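Which bonds change in `COCc1ccc([CH2:5][c:3]2[n:8][o:9][c:1](=O)[o:2]2)cc1>>COCc1ccc([CH2:5][N:8]=[C:3]=[O:2])cc1.O=[C:1]=[O:9]`, and how far is its reaction energy corrected?

C5-N8 has to form, while C5-C3, N8-O9 and C1-O2 have to break. The step drawn here, read from left to right, is a loss of carbon dioxide from a dioxazolone to an isocyanate (the Lossen type). The left side is one molecule, `COCc1ccc([CH2:5][c:3]2[n:8][o:9][c:1](=O)[o:2]2)cc1`, built on a five-membered ring. Its ring atoms run C3, N8, O9, C1, O2 and close back on C3, and C1 also carries a carbonyl oxygen that stands outside the ring and bears no label. C3 is the ring carbon joined to C5, a methylene carbon whose other bond goes to a benzene ring, and that benzene ring has a methoxymethyl group in the para position. The right side is two molecules. One is the isocyanate `COCc1ccc([CH2:5][N:8]=[C:3]=[O:2])cc1`, in which N8 carries C5 and is joined onward to C3. The other is carbon dioxide, `O=[C:1]=[O:9]`, made of C1, O9 and the carbonyl oxygen. The breaking of N8-O9 and C1-O2 parts the ring into a piece of three atoms, C3, N8 and O2, and a piece of two atoms, C1 and O9. O9 stays attached to C1 alone, and O9-C1 rises to a double bond. O2 stays attached to C3 alone, and C3-O2 rises to a double bond. No atom carries a formal charge on either side.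

Each reaction energy is the difference between the separate, relaxed molecules of the two sides: what the product side has, less what the reactant side has; geometries, harmonic frequencies and energies are all computed at B3LYP-D3(BJ)/def2-SVP in the gas phase; throughout this class one molecule becomes two. For this step the calculation gives a reaction energy of -38.4 kcal/mol in electronic energy and of -41.0 kcal/mol with zero-point energy: its correction is -2.6 kcal/mol. The correction is a change in zero-point energy, the energy that every vibration keeps even at absolute zero: one molecule ends as two, so some vibrations have turned into free motion, and the product side holds less zero-point energy. Over 8,144 computed steps of every class in which one molecule becomes two (up to 24 non-hydrogen atoms), the median correction is -3.8 kcal/mol, four in five from -5.0 kcal/mol to -2.4 kcal/mol; without a class to go by, the estimate is the electronic reaction energy less 3.8 kcal/mol, give or take 1.4 kcal/mol. In this class by itself 256 steps are counted: a median correction of -2.6 kcal/mol, with four in five from -2.8 kcal/mol to -2.5 kcal/mol; this step lies inside that range. For a further step of the class: take 2.6 kcal/mol off its electronic reaction energy to obtain the one with zero-point energy; margin 0.2 kcal/mol (how far that range reaches from its median); a margin here is on the correction alone, not on the reaction energy's own accuracy. This step by the coarser rule: -42.2 kcal/mol, against -41.0 kcal/mol from the calculation, a gap of 1.2 kcal/mol, inside that rule's margin of 1.4 kcal/mol. The class's rule on this step: -38.4 kcal/mol less 2.6 kcal/mol gives -41.0 kcal/mol, which is the computed value to the tenth; here the class's rule comes nearer.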